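The forecaster could see the structures, the bonds that change, the level, the medium and what was asked; it could see no number of the calculation. The step as drawn is `C[C:7]1(C)[S:6][CH:2]=[CH:4][CH:1]=[C:5]1c1ccc(C#N)cc1>>C[C:7](C)=[C:5](c1ccc(C#N)cc1)/[CH:1]=[CH:4]\[CH:2]=[S:6]`.

The step drawn here, read from left to right, is a six-electron ring opening of a 2H-thiopyran, in which the bond from sulfur to the saturated ring carbon breaks, to an open-chain thiocarbonyl compound with a cis middle double bond.

The ring of the reactant holds six atoms, one of them sulfur. C7 carries two methyl groups, and C5 carries an aryl ring with a cyano group at its far end. S6-C7 breaks. In the open chain S6-C2 rises to a double bond, C7-C5 rises to a double bond and C1-C4 rises to a double bond, while C5-C1 drops to a single bond and C4-C2 drops to a single bond.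

What should the step cost, and where should its saddle point sit? The two methyl groups on C7 should help, since they would end up on a tetrasubstituted alkene. The forecaster reasoned that a carbon-sulfur double bond would be a poor pi bond compared with the single bond it replaces. The open form should then lie above the closed ring, and the whole step should be endothermic. An endothermic opening would put the transition state on the product side, so the forecaster expected a late saddle point. Sulfur should by then have moved away from C7, and the carbon-sulfur double bond should be largely developed. The forecaster concluded that this weak pi bond would give little back, and that the barrier would have to pay for that. From these lines the forecaster reasoned toward a figure for the barrier and a figure for the S6-C7 distance.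

How wide does the gap between sulfur and C7 open? The saddle point has a single imaginary frequency of 214i cm-1. The optimised structures give an S6-C7 distance of 1.87 Å at the reactant end of the path and an S6-C7 distance of 2.65 Å at the transition state. The forecast of 2.40 Å for S6-C7 came out 0.25 Å too short.

How far have the bonds come at that point? Bond orders are Wiberg bond orders in the IAO basis and charges are IAO charges, at B3LYP-D3(BJ)/def2-SVP. The saddle point shows S6-C7 with a bond order of 0.27 at the transition state, and S6-C7 has covered 73% of the way to its product bond order. Beside it stand S6-C2 with a bond order of 1.58, C7-C5 with a bond order of 1.42 and C1-C4 with a bond order of 1.48, the three bonds that are double in the open chain. The two bonds that are single in the open chain complete the set, C5-C1 with a bond order of 1.29 and C4-C2 with a bond order of 1.34. As to where the saddle point sits on the path, the blind forecast that the transition state would be late holds: the saddle point is late. Along the path the bonds change in one stage.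

What happens to the charge on the two atoms that part? The two atoms carry a charge of 0.17 e on S6 at the reactant end of the path and a charge of -0.01 e on C7. Next come a charge of -0.05 e on S6 at the transition state and a charge of 0.12 e on C7.

Now the energy. Unless something else is named, an energy here is an electronic energy at ωB97M-V/def2-TZVP on geometries from B3LYP-D3(BJ)/def2-SVP in the gas phase, and a barrier is counted from the minimum at the reactant end of the path. The open chain stands against the ring with a reaction energy in electronic energy between the minima at the two ends of the path at ωB97M-V/def2-TZVP//B3LYP-D3(BJ)/def2-SVP in the gas phase that comes to 23.8 kcal/mol.

How high is the climb to the saddle point? On the geometries optimised at B3LYP-D3(BJ)/def2-SVP, the saddle point's and those of the minima on both sides, the barrier in electronic energy above the minimum at the reactant end of the path in the gas phase comes to 22.6 kcal/mol at B3LYP-D3(BJ)/def2-SVP, 21.6 kcal/mol at B3LYP/6-31G(d), 22.0 kcal/mol at B3LYP-D3(BJ)/6-31G(d), 28.4 kcal/mol at ωB97X-D/6-311+G(d,p) and 30.7 kcal/mol at ωB97M-V/def2-TZVP. The blind forecast of 30.0 kcal/mol for the barrier in electronic energy above the minimum at the reactant end of the path at ωB97M-V/def2-TZVP//B3LYP-D3(BJ)/def2-SVP in the gas phase came out 0.7 kcal/mol too low, which counts as a hit.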